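`CCC(=O)c1cc[c:3]([O:5][C:1](OC)=[S:7])cc1`

Bonds to settle here: C3-S7 has to be made and C3-O5 has to be broken, in `CCC(=O)c1cc[c:3]([O:5][C:1](OC)=[S:7])cc1>>CCC(=O)c1cc[c:3]([S:7][C:1](OC)=[O:5])cc1`. The step drawn here, read from left to right, is a 1,3 shift of an aryl group from oxygen to sulfur in O-aryl thiono compounds. Reactant and product are isomers, one molecule on each side of the arrow. The reactant is a para-disubstituted benzene ring. One ring position carries a propanoyl group, a ketone carbonyl with an ethyl chain on it, and the opposite position is C3, the ring carbon that has to change partners. Both ring neighbours of C3 carry hydrogen, so the positions flanking the reacting carbon are open. In the reactant C3 bears O5, a two-coordinate oxygen that links the ring to C1. C1 carries three groups: O5, a methoxy group, and S7 through a carbon-sulfur double bond. S7 is terminal, bonded to C1 alone. Note for later: O5 and S7 both sit on C1, and the aryl group changes from one of these two atoms to the other. New in the product: C3 bears S7, and S7 is now the link between the ring and C1. O5 is now terminal, bonded to C1 alone. O5-C1 rises to a double bond and C1-S7 drops to a single bond. C1 is now a carbonyl carbon, and the molecule has a second carbonyl group alongside the propanoyl one. Counted from the reactant at its lowest located minimum: electronic energies, gas phase, geometries from B3LYP-D3(BJ)/def2-SVP throughout. This step's barrier reads 40.5 kcal/mol at B3LYP-D3(BJ)/def2-SVP and 42.0 kcal/mol at ωB97M-V/def2-TZVP, a move by +1.5 kcal/mol. In its class 253 steps are computed alike, median move +1.6 kcal/mol; between +1.0 kcal/mol and +2.2 kcal/mol fall eight of ten moves: this step lies inside that span. On a next step computed alike the B3LYP-D3(BJ)/def2-SVP barrier and the class's median together estimate the barrier that ωB97M-V/def2-TZVP would give, allowance 0.6 kcal/mol: for eight of ten or more of the counted steps the allowance was enough. Left as it stands, this step's 40.5 kcal/mol at B3LYP-D3(BJ)/def2-SVP lies 1.5 kcal/mol from its barrier at ωB97M-V/def2-TZVP; once the median is added the distance is 0.1 kcal/mol (the sum: 42.1 kcal/mol): within the allowance. This step belongs to the 253 steps counted.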